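`CO[C:4](C)([NH2:2])[CH2:5]O.[NH:7]=[CH2:9]`

Four groups sit on C4 of `CO[C:4](C)([NH2:2])[CH2:5]O`: a methoxy group, a methyl group, an amino group whose nitrogen is N2, and a hydroxymethyl group whose carbon is C5. C4 carries no hydrogen, while N2 carries two, one of them named H2, and C5 carries two beside its hydroxyl group. The two reacting carbons of this molecule, C4 and C5, are neighbours. The partner `[NH:7]=[CH2:9]` is methanimine: N7 is double-bonded to C9, C9 carries two hydrogens, N7 carries one, and neither atom carries any other group. The step as drawn is `CO[C:4](C)([NH2:2])[CH2:5]O.[NH:7]=[CH2:9]>>[H]/[N:2]=[C:4](\C)OC.O[CH2:5][CH2:9][NH2:7]`. Its class: steps of two public data sets, computed anew, in which bonds between the same elements form, break and change their order in the same pattern.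

Both molecules on the left are open chains, and so are both on the right. The carbon-carbon bond C5-C4 breaks, which detaches the hydroxymethyl group from C4, and C5-C9 forms, which attaches that group to the imine carbon. H2-N2 breaks and N7-H2 forms, which transfers H2 from one nitrogen to the other. C4-N2 rises to a double bond, and C9-N7 drops to a single bond. At the saddle point the reacting atoms form a ring of six atoms, in the sequence C4, C5, C9, N7, H2, N2. The molecule that holds C4 leaves the step as `[H]/[N:2]=[C:4](\C)OC`: C4 now bears the methoxy group, the methyl group and a doubly bonded N2, which keeps one hydrogen. The other product is `[NH2:7][CH2:9][CH2:5]O`, a two-carbon chain new in this step, with the hydroxyl group on C5 and an amino group on C9, whose nitrogen N7 carries the former H2.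

Electronic energies in the gas phase, barriers from the separated molecules; both levels on geometries from B3LYP-D3(BJ)/def2-SVP. This step's barrier reads 65.4 kcal/mol at B3LYP/def2-SVP and 59.1 kcal/mol at B3LYP-D3(BJ)/def2-SVP, a move by -6.3 kcal/mol. Over 88 steps of the class, computed alike, that change has a median of -7.2 kcal/mol; its middle eight tenths run from -8.4 kcal/mol to -5.7 kcal/mol: this step lies inside that span. For a next step of this class computed alike: add the class's median to the barrier at B3LYP/def2-SVP and allow for 1.5 kcal/mol: in eight of ten or more of these steps the sum lay that near the barrier at B3LYP-D3(BJ)/def2-SVP. For this step too the sum came within the allowance: 58.2 kcal/mol, 0.9 kcal/mol from its barrier at B3LYP-D3(BJ)/def2-SVP; taken as it is, the barrier at B3LYP/def2-SVP misses that at B3LYP-D3(BJ)/def2-SVP by 6.3 kcal/mol; this step is one of the 88 steps counted.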